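`[H]/[N:3]=[CH:4]/[O:6][C:8](=O)[NH2:1]`

Two bonds have to break and one has to be made in this fragmentation. N1-H1 breaks, C8-O6 breaks, and N3-H1 forms. The reactant is `[H]/[N:3]=[CH:4]/[O:6][C:8](=O)[NH2:1]`, and the two products are `O=[C:8]=[NH:1]` and `[NH2:3][CH:4]=[O:6]`.

The connectivity can be read from the drawing. The atom O6 links the imine carbon C4 to the carbonyl carbon C8. C8 carries the amino nitrogen N1, and N1 holds H1. At the other end of the chain, C4 is doubly bonded to N3. The hydrogen H1 has to pass from one nitrogen to the other, and the link at O6 has to open so that two molecules result. Counting round from N3 through C4, O6, C8 and N1 to H1 gives six atoms, and the reacting atoms form a ring of six atoms in the transition state. The remaining bonds of that ring are redrawn as well: C4-N3 drops to a single bond, O6-C4 rises to a double bond, and N1-C8 rises to a double bond.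

Several matters are open, and the drawing settles none of them. Where do the atoms of the ring stand at the reactant end of the path? Where along the path does the transition state lie, and how high is it? How does the loss of the hydrogen at one nitrogen relate to its arrival at the other? How long is the bond at O6 at the top of the path?

Two conventions are needed for what comes next. Throughout, bond orders are Wiberg bond orders in the IAO basis and charges are IAO charges. In addition, energies are given in electronic energy at B3LYP-D3(BJ)/def2-SVP in the gas phase, unless something else is named, and a barrier is counted from the minimum at the reactant end of the path.

The reactant end of the path comes under review here, and the things to look at are the distance from H1 to each nitrogen and the length of the link between the two fragments. The calculation gives the following: 1% into the stretch of the path in which the bonds change, the electronic energy at B3LYP-D3(BJ)/def2-SVP in the gas phase stands at 1.4 kcal/mol above the minimum at the reactant end of the path; N3-H1 is 1.68 Å long (bond order 0.13), N1-H1 is 1.04 Å long (0.76), C8-O6 is 1.47 Å long (0.84).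

The next place to inspect is the top of the path, with the same three bonds in view. The position of H1 between its two nitrogen partners is the point of interest there. According to the calculation, the transition state lies at 31% of the stretch of the path in which the bonds change. At that place, 31% into the stretch of the path in which the bonds change, the electronic energy at B3LYP-D3(BJ)/def2-SVP in the gas phase stands at 15.1 kcal/mol above the minimum at the reactant end of the path; N3-H1 is 1.17 Å long (bond order 0.55), N1-H1 is 1.41 Å long (0.34), C8-O6 is 1.66 Å long (0.55).

The relation between the two bonds to the migrating hydrogen is given directly by the calculation: along the path N1-H1 and N3-H1 change together.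

The height of the climb remains. For the path itself the calculation gives a barrier of 15.1 kcal/mol in electronic energy above the minimum at the reactant end of the path at B3LYP-D3(BJ)/def2-SVP in the gas phase. A single-point evaluation on the same geometries gives a barrier of 17.5 kcal/mol in electronic energy above the minimum at the reactant end of the path at ωB97M-V/def2-TZVP//B3LYP-D3(BJ)/def2-SVP in the gas phase.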